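Let us start with what sits on the reacting atoms. In the diazo compound `CC(=O)[C:1](C)=[N+:6]=[N-:7]`, C1 carries a methyl group and an acetyl group, so a carbonyl group stands right next to C1. From C1 the chain runs on to N6 and the terminal N7, with a formal plus charge on N6 and a formal minus charge on N7. In the thiocarbonyl compound `C[C:4](=[S:8])C1CC1`, C4 carries a methyl group and a cyclopropyl group, and S8 is double-bonded to C4.

We write the whole step on the board: `CC(=O)[C:1](C)=[N+:6]=[N-:7].C[C:4](C1CC1)=[S:8]>>CC(=O)[C@:1]1(C)[N:6]=[N:7][C@:4](C)(C2CC2)[S:8]1`. As drawn, from left to right, this step is a 1,3-dipolar cycloaddition of a diazo compound to a thiocarbonyl group.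

Two bonds form: C1-S8 and N7-C4. C1-N6 drops to a single bond, and S8-C4 drops to a single bond.

We have two questions. How high is the barrier at the level where the structures were found? And what do other levels give for this very saddle point?

The saddle point and the minima on both sides are optimised at B3LYP-D3(BJ)/def2-SVP. In the saddle point the reacting atoms form a ring of five atoms, and the carbonyl group on C1 is s-cis, its oxygen on the same side of its bond to C1 as the double bond C1-N6. Every other level here is a single point on those structures.

One convention for the board: unless the sentence names something else, read every energy as electronic energy at B3LYP-D3(BJ)/def2-SVP in the gas phase and every barrier as measured from the separated molecules.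

We begin with the level of the optimisation. The calculation finds a barrier of 6.1 kcal/mol at B3LYP-D3(BJ)/def2-SVP in the gas phase, in electronic energy, above the separated molecules. For the whole step, it comes to a -19.4 kcal/mol reaction energy at B3LYP-D3(BJ)/def2-SVP in the gas phase, in electronic energy, between the separate, relaxed molecules of the two sides.

Now we take the other functional and keep the basis set, which brings us to ωB97X-D/def2-SVP. This single point gives a barrier of 9.2 kcal/mol at ωB97X-D/def2-SVP//B3LYP-D3(BJ)/def2-SVP in the gas phase, in electronic energy, above the separated molecules. From B3LYP-D3(BJ)/def2-SVP to ωB97X-D/def2-SVP//B3LYP-D3(BJ)/def2-SVP the barrier, counted from the separated molecules, rises by 3.1 kcal/mol; both barriers are in electronic energy in the gas phase. For the whole step, we write down a -24.8 kcal/mol reaction energy at ωB97X-D/def2-SVP//B3LYP-D3(BJ)/def2-SVP in the gas phase, in electronic energy, between the separate, relaxed molecules of the two sides.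

Then we keep that functional and take the other basis set, ωB97X-D/def2-TZVP. On the saddle point, this single point yields a barrier of 13.0 kcal/mol at ωB97X-D/def2-TZVP//B3LYP-D3(BJ)/def2-SVP in the gas phase, in electronic energy, above the separated molecules. For the whole step, the board now carries a -21.1 kcal/mol reaction energy at ωB97X-D/def2-TZVP//B3LYP-D3(BJ)/def2-SVP in the gas phase, in electronic energy, between the separate, relaxed molecules of the two sides. From B3LYP-D3(BJ)/def2-SVP to ωB97X-D/def2-TZVP//B3LYP-D3(BJ)/def2-SVP the barrier, counted from the separated molecules, rises by 6.9 kcal/mol; both barriers are in electronic energy in the gas phase.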